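Which bonds have to be made and broken in `CO[c:5]1o[cH:4][cH:6][cH:8]1.COC(=O)[CH:1]=[O:3]>>COC(=O)[C@@H:1]1[C@@:5]2(OC)O[C@H:4]([CH:6]=[CH:8]2)[O:3]1`, and what can I say about its barrier?

As drawn, from left to right, this step is a hetero-Diels-Alder reaction of a diene with a heterodienophile. Two bonds have to be made: C5-C1 and C4-O3. No bond is lost outright; everything else that changes is a bond order.

Take the diene, `CO[c:5]1o[cH:4][cH:6][cH:8]1`. It is a five-membered furan ring, and its ring oxygen stands between C5 and C4. C5 carries a methoxy group, while C4, C6 and C8 carry one hydrogen each. The four carbons run C5, C8, C6, C4 along the ring. Drawn with alternating bonds, C5-C8 and C6-C4 are the double bonds, and C8-C6 is the single bond between them.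

The heterodienophile, `COC(=O)[CH:1]=[O:3]`, is methyl glyoxylate. It is an aldehyde whose carbon C1 carries one hydrogen and a methyl ester group, and O3 is its carbonyl oxygen, with C1-O3 as the double bond that reacts.

The two ends of the diene meet the two ends of that double bond. C5, the carbon with the methoxy group, bonds to C1, and C4, the carbon with the hydrogen, bonds to O3. C5-C8, C6-C4 and C1-O3 each drop to a single bond, and C8-C6 rises to a double bond. The transition state is endo, with the ester carbonyl group s-trans to the C1-O3 double bond, and in it the reacting atoms form a ring of six atoms.

In the product, `COC(=O)[C@@H:1]1[C@@:5]2(OC)O[C@H:4]([CH:6]=[CH:8]2)[O:3]1`, C5 and C4 are the bridgeheads of a bicycle, joined by three bridges: the old ring oxygen, C8-C6 and C1-O3. C5 still bears the methoxy group and C4 its hydrogen, and C1 keeps its hydrogen and its ester group.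

Geometries from B3LYP-D3(BJ)/def2-SVP; on them electronic energies in the gas phase, barriers from the separated molecules. From M06-2X/def2-TZVP to ωB97M-V/def2-TZVP this step's barrier goes from 17.3 kcal/mol to 16.4 kcal/mol: by -0.9 kcal/mol. The 638 steps of its class computed alike show -0.2 kcal/mol in the median for that change, eight of ten between -1.2 kcal/mol and +0.8 kcal/mol: this step lies inside that span. A small median move, -0.2 kcal/mol: on a next step of this class computed alike allow for 1.0 kcal/mol around the barrier at M06-2X/def2-TZVP with the median added: so near the sum came to the barrier at ωB97M-V/def2-TZVP in eight of ten or more of these steps. For this step too the sum came within the allowance: 17.1 kcal/mol, 0.7 kcal/mol from its barrier at ωB97M-V/def2-TZVP.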